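Which bonds have to be made and broken in `[CH:6]#[N+:5][NH-:9].CCO[C:1]#[CH:2]>>CCO[c:1]1[cH:6][n:5][nH:9][cH:2]1`: C6-C1, N9-C2, any others?

The step drawn here, read from left to right, is a 1,3-dipolar cycloaddition of a nitrile imine to an alkyne. C6-C1 forms and N9-C2 forms, and no bond breaks. The left side holds two molecules. One is the nitrile imine, a chain of three heavy atoms: C6 carries one hydrogen and a triple bond to N5, which bears the formal positive charge, and N5 is singly bonded to N9, which carries one hydrogen and the formal negative charge. The other is ethoxyacetylene, with the ethoxy oxygen on C1 and a hydrogen on C2, at the far end of the triple bond. C6-N5 and C1-C2 are triple in the reactants and ring bonds in the product. That product is ethoxypyrazole, a neutral five-membered ring running C1, C6, N5, N9, C2. The comparison is of electronic energies in the gas phase; by reaction energy is meant the difference between the separate, relaxed molecules of the two sides; only the level of the energy changes: the geometries are those of B3LYP-D3(BJ)/def2-SVP. This step's reaction energy reads -108.7 kcal/mol at B3LYP/def2-SVP and -112.8 kcal/mol at B3LYP-D3(BJ)/def2-SVP; that is a shift of -4.1 kcal/mol. For this class (384 counted steps), the median shift is -7.7 kcal/mol, with eight of ten between -9.7 kcal/mol and -5.3 kcal/mol; this step, one of those counted, lies over that span. With a further step of this class in hand, take 7.7 kcal/mol off its reaction energy at B3LYP/def2-SVP to estimate the one at B3LYP-D3(BJ)/def2-SVP; the margin is 2.4 kcal/mol (how far the span above reaches from its median); what the margin covers is the shift's spread among the counted steps, not the error of either level. This step by the rule: -108.7 kcal/mol less 7.7 kcal/mol comes to -116.4 kcal/mol, where B3LYP-D3(BJ)/def2-SVP gives -112.8 kcal/mol, 3.6 kcal/mol away, outside the margin.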